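The phenyl member is drawn as `N#C[C:6]1=[C:3](c2ccccc2)[O:5][C:1](=[O:8])[C:10]1=[O:7]>>N#C[C:6]([C:3](c1ccccc1)=[O:5])=[C:10]=[O:7].[C-:1]#[O+:8]`, and the propyl member as `CCC[C:3]1=[C:6](C#N)[C:10](=[O:7])[C:1](=[O:8])[O:5]1>>CCC[C:3]([C:6](C#N)=[C:10]=[O:7])=[O:5].[C-:1]#[O+:8]`. The two reactions drawn here belong to one class: read from left to right, each is a loss of carbon monoxide from a furan-2,3-dione to an alpha-oxoketene.

One group separates the two structures: C3 bears a phenyl group in the phenyl member and a propyl group in the propyl member. Everything else in the two reactants is drawn alike. Each reactant is a five-membered ring of four carbon atoms and one oxygen atom. Around the ring the atoms run C1, C10, C6, C3, O5 and back to C1. C1 carries the carbonyl oxygen O8, C10 carries the carbonyl oxygen O7, C6 carries a cyano group, and a double bond joins C3 and C6. In both members two ring bonds break, O5-C1 and C1-C10, and as drawn no bond forms. The O5-C3 bond rises to a double bond, the C10-C6 bond rises to a double bond, the C1-O8 bond rises to a triple bond, and the C6-C3 bond drops to a single bond. The changed group sits on C3, which is an end of neither breaking bond: C3 stands next to O5, and its bonds to O5 and to C6 are the ones that change order. Each member gives two products: carbon monoxide, made up of C1 and O8, and an alpha-oxoketene in which C6 carries the cyano group, the carbonyl carbon C3 with its phenyl or propyl group, and the ketene unit of C10 and O7.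

Each structure is the one optimised in the gas phase, with the solvent model added by a single-point calculation; all barriers here are electronic energies from one level, B3LYP-D3(BJ)/def2-SVP; a gap is called only where it is larger than 1.0 kcal/mol; both members' barriers are counted from the reactant at its lowest located minimum. In the gas phase the calculation gives 32.8 kcal/mol for the phenyl member and 28.5 kcal/mol for the propyl member; between the two lies a gap of 4.3 kcal/mol, the propyl member being the lower. The phenyl member comes to a barrier of 35.6 kcal/mol in a conductor-like polarizable continuum model of acetonitrile, the propyl member to one of 32.1 kcal/mol: the propyl member has the lower barrier, by 3.5 kcal/mol. Going from the gas phase to the conductor-like model of acetonitrile, the barrier of the phenyl member moves by +2.8 kcal/mol, that of the propyl member by +3.6 kcal/mol: the gap (the propyl member's barrier less the phenyl member's) goes from -4.3 kcal/mol to -3.5 kcal/mol and so moves by 0.8 kcal/mol. Across 365 counted pairs of 258 reactions in this class, a barrier's move has a median size of 3.1 kcal/mol, a gap's move one of 0.4 kcal/mol, and eight of ten gaps move by no more than 0.9 kcal/mol; 208 of the pairs have a gap that is called in the gas phase: in the conductor-like model of acetonitrile the order is kept in 195 of these, turned round in none and too close to call in 13; this pair is among those counted. When a further pair of the class is taken up, the gap in the gas phase stands for the gap in the conductor-like model of acetonitrile, give or take 0.9 kcal/mol in eight cases of ten; against a gap's 0.4 kcal/mol, a barrier's own median move is 3.1 kcal/mol: twice as much or more; these numbers leave aside how near the continuum model comes to the truth. This pair's gap moves by 0.8 kcal/mol, within the allowance of 0.9 kcal/mol; the pair's order holds: the propyl member has the lower barrier in the gas phase and in the conductor-like model of acetonitrile.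

How often such an estimate holds was counted on some computed cases of the class; for further cases it may hold less often.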